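Which groups sit on the ring atoms that react? The step as drawn is `C[c:9]1[c:7](O)[n:3]o[c:4]1N>>C[C:9]1=[C:7](O)[N:3]2O[C:4]21N`. The class of this step gathers steps that start from one molecule, drawn from two public data sets and recomputed at one level, in each of which, as here, a carbon-nitrogen bond forms, an aromatic carbon-carbon bond becomes a double bond, an aromatic carbon-carbon bond becomes a single bond, an aromatic carbon-nitrogen bond becomes a single bond, an aromatic carbon-oxygen bond becomes a single bond and an aromatic nitrogen-oxygen bond becomes a single bond. Membership goes by the changing bonds and by which of them share an atom, not by what else the molecule bears; the largest member has 10 non-hydrogen atoms.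

The reactant is one molecule, an isoxazole: a five-membered ring with its oxygen and nitrogen side by side. C4, bonded to the ring oxygen, bears an amino group. C9, its neighbour, bears a methyl group. C7 bears a hydroxyl group. N3, the ring nitrogen, bears no group and sits between C7 and the ring oxygen.

Which bonds change between these atoms? C4 and N3 have the oxygen between them on one side of the ring, and C9 and C7 on the other. C4-N3 forms across the ring as a new bond. C4-C9 drops to a single bond, C7-C9 rises to a double bond, and C7-N3 drops to a single bond.

What is new in the product? The product `C[C:9]1=[C:7](O)[N:3]2O[C:4]12N` is bicyclic: a three-membered ring holding the oxygen shares an edge with a four-membered ring holding the new double bond. The shared edge is C4-N3. C4 now has four single bonds, to the amino nitrogen, the oxygen, N3 and C9. N3 has three single bonds, to C4, C7 and the oxygen. The double bond C7-C9 carries the hydroxyl and methyl groups.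

B3LYP-D3(BJ)/def2-SVP, gas phase, for energies, geometries and harmonic frequencies alike; in this class one molecule passes through the saddle point, and both barriers count from the minimum at the reactant end of the path. A barrier with zero-point energy is the electronic barrier plus the change in the energy that vibrations retain at absolute zero. This step's barrier: 75.9 kcal/mol in electronic energy, 73.7 kcal/mol with zero-point energy; the correction is -2.2 kcal/mol. 32 steps of the class are counted: their median correction is -3.2 kcal/mol, and four of five run from -3.6 kcal/mol to -2.5 kcal/mol; this step's correction lies over that range. On a further step of the class take 3.2 kcal/mol off the electronic barrier and keep a margin of 0.7 kcal/mol: that held in at least four of five counted steps. Applied here the rule yields 72.7 kcal/mol, the calculation 73.7 kcal/mol; that leaves 1.0 kcal/mol, which is outside the margin.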